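`C[C:2](C)=[CH2:3].Clc1ccc([C:1](=[O:9])[O:5][OH:10])cc1>>C[C:2]1(C)[CH2:3][O:10]1.Clc1ccc([C:1]([OH:9])=[O:5])cc1`

`C[C:2](C)=[CH2:3].CC(C)[C:1](=[O:9])[O:5][OH:10]>>C[C:2]1(C)[CH2:3][O:10]1.CC(C)[C:1]([OH:9])=[O:5]`

Each of the two reactions drawn here, read from left to right, is an epoxidation of an alkene by a peracid (the Prilezhaev reaction).

The 4-chlorophenyl member and the isopropyl member share the same alkene and the same working end on the peracid. The alkene, `[CH2:3]=[C:2](C)C`, has two methyl groups on C2 and a methylene end at C3. In each peracid, C1 is double-bonded to O9 and single-bonded to O5; O5 is joined to O10, and O10 carries H10.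

The bond changes are the same in both members. C3-O10 and C2-O10 form, which closes a three-membered ring of C2, C3 and O10. O10-H10 breaks and H10-O9 forms, so the hydrogen ends up on the former carbonyl oxygen. O10-O5 breaks. C3-C2 drops to a single bond, C1-O9 drops to a single bond, and O5-C1 rises to a double bond.

The one thing changed is the group on C1. In the 4-chlorophenyl member, C1 is bonded to a benzene ring with chlorine at the ring position opposite. In the isopropyl member, C1 is bonded to a carbon that carries two methyl groups and a hydrogen. C1 keeps the same three neighbours from start to finish. The group is bonded directly to C1, and C1 is bonded directly to O5, the atom that parts from O10.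

Both members give the same epoxide, `C[C:2]1(C)[CH2:3][O:10]1`. The other product is a carboxylic acid with the former H10 on O9 and with O5 as its carbonyl oxygen: `O=C(O)c1ccc(Cl)cc1` in the 4-chlorophenyl member and `CC(C)C(=O)O` in the isopropyl member.

For either member a barrier is the height above the separated molecules; at 1.0 kcal/mol or less a gap counts as too close to call; electronic energy and the gas phase apply to every barrier here; the geometries come from B3LYP-D3(BJ)/def2-SVP for both levels.

The 4-chlorophenyl member's barrier stands at 9.5 kcal/mol and the isopropyl member's at 10.6 kcal/mol at B3LYP-D3(BJ)/def2-SVP; between the two lies a gap of 1.1 kcal/mol, the 4-chlorophenyl member being the lower.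

For the 4-chlorophenyl member the barrier at ωB97M-V/def2-TZVP is 19.8 kcal/mol, for the isopropyl member it is 21.8 kcal/mol; the 4-chlorophenyl member's is the lower by 2.0 kcal/mol.

The change from B3LYP-D3(BJ)/def2-SVP to ωB97M-V/def2-TZVP moves the 4-chlorophenyl member's barrier by +10.3 kcal/mol and the isopropyl member's by +11.2 kcal/mol: the gap (the isopropyl member's barrier less the 4-chlorophenyl member's) goes from +1.1 kcal/mol to +2.0 kcal/mol and so moves by 0.9 kcal/mol.

Over 474 counted pairs, made of 397 reactions of this class, a gap moves by 0.7 kcal/mol in the median where a barrier moves by 11.5 kcal/mol (sizes alone), and by 1.3 kcal/mol or less in eight pairs of ten; of the 354 pairs with a called gap at B3LYP-D3(BJ)/def2-SVP the order is the same at ωB97M-V/def2-TZVP for 334, the other way round for 2 and too close to call for 18; the class's count takes in this pair too.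

If a further pair of this class is in question, the gap at B3LYP-D3(BJ)/def2-SVP carries over to ωB97M-V/def2-TZVP as it is, within 1.3 kcal/mol in eight cases of ten; the barriers themselves move at least twice as far: 11.5 kcal/mol in the median against 0.7 kcal/mol; these numbers are on the change of level alone, not on how true either level is.

This pair's own move of the gap, 0.9 kcal/mol, lies within the 1.3 kcal/mol that covers eight cases of ten; the pair's order holds: the 4-chlorophenyl member has the lower barrier at B3LYP-D3(BJ)/def2-SVP and at ωB97M-V/def2-TZVP.

How often such an estimate holds was counted on some computed cases of the class; for further cases it may hold less often.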